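Notes to self on the fragmentation of `CC(O)C(C)(C)C=O`. What the forecaster could see: the drawn structures, the list of bonds that change, the method and the medium, and the questions asked. What it could not see: any energy, any length, any bond order from the calculation.

The structures themselves are quick to read. In `C[C:4](C)([CH:3]=O)[CH:7](O)[CH3:6]` the quaternary carbon C4 carries two methyl groups, the aldehyde carbon C3 and the carbinol carbon C7. C7 in turn carries the hydroxyl group and the methyl carbon C6. The products are the enol `C[C:4](C)=[CH:7]O` and the aldehyde `[CH3:6][CH:3]=O`. To get there, C4-C3 breaks, C7-C6 breaks, and C6-C3 forms. The reacting atoms C3, C4, C7 and C6 make up a ring of four atoms at the transition state.

Now the forecast. The forecaster pictured the methyl group sliding from C7 across to the aldehyde carbon while the skeleton splits. It reasoned that an alkyl shift of this kind, lacking any cationic or radical support, should be intrinsically difficult. The migrating methyl would have to be partly bonded to two carbons at once, and the forecaster expected poor overlap in so small a cyclic array. The forecaster thought the hydroxyl group and the two methyl groups on C4 would help the developing enol only. Nothing was expected to ease the methyl transfer itself, which the forecaster judged to be the main cost. On the barrier it therefore expected a value well above ordinary pericyclic ones. For the geometry, the forecaster argued that both breaking bonds should be substantially stretched, since it assumed that bonding of C6 to C3 would need the old bonds to have given way. It guessed C4-C3 to be the more stretched of the two. With breaking and making roughly in balance, the forecaster concluded that the transition state should be central.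

On to the calculation, geometry to begin with. The bond from the quaternary carbon to the aldehyde carbon starts from a C4-C3 distance of 1.53 Å at the reactant end of the path, and the optimised saddle point has a C4-C3 distance of 1.63 Å at the transition state. The forecast of 2.25 Å for C4-C3 came out 0.62 Å too long. The methyl bond to the carbinol carbon starts from a C7-C6 distance of 1.53 Å at the reactant end of the path, and at the saddle point I find a C7-C6 distance of 2.31 Å at the transition state. For this second length, the forecast of 2.15 Å for C7-C6 came out 0.16 Å too short. Worth keeping side by side: C7-C6 at the transition state, 2.31 Å, is longer than C4-C3, 1.63 Å. The new bond shows a C6-C3 distance of 1.90 Å at the transition state, to be set against a C6-C3 distance of 1.50 Å at the product end of the path.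

Next question: how far has each bond come? A convention is needed here: by bond order is meant the Wiberg bond order in the IAO basis, by charge the IAO charge, at B3LYP-D3(BJ)/def2-SVP. For the new bond, C6-C3 has covered 56% of the way to its product bond order at the transition state. For the two old ones, C4-C3 has covered 21% of the way to its product bond order, while C7-C6 has covered 75% of the way to its product bond order. In sequence terms, along the path C4-C3 lags behind C7-C6, and along the path C4-C3 lags behind C6-C3. The calculation also says that the path has a single stage, with a synchronicity of 0.71 at the transition state. Averaging over the bonds, on average the three forming and breaking bonds stand at 50% of their change in bond order at the transition state. Concerning where the saddle point sits, the blind forecast that the transition state would be central holds: this is a central transition state.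

Finally the energies, and the convention for them: unless something else is named, an energy here is an electronic energy at ωB97M-V/def2-TZVP on geometries from B3LYP-D3(BJ)/def2-SVP in the gas phase, and a barrier is counted from the minimum at the reactant end of the path. Enol plus aldehyde come out with a reaction energy of 16.4 kcal/mol in electronic energy between the minima at the two ends of the path at ωB97M-V/def2-TZVP//B3LYP-D3(BJ)/def2-SVP in the gas phase. The climb to the four-membered saddle point is a barrier in electronic energy above the minimum at the reactant end of the path at ωB97M-V/def2-TZVP//B3LYP-D3(BJ)/def2-SVP in the gas phase that comes to 80.8 kcal/mol. The blind forecast of 70.0 kcal/mol for the barrier in electronic energy above the minimum at the reactant end of the path at ωB97M-V/def2-TZVP//B3LYP-D3(BJ)/def2-SVP in the gas phase came out 10.8 kcal/mol too low.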